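The first thought on seeing the structures concerns the protons: `COc1cc2c(cc1[C@H](C)[N@@H+:10](C/C=C/c1ccccc1)[C@:6](Oc1ccccc1)(OC(C)(C)C)[O-:7])C=CC(C)(C)O2.c1[c:5](=[O:2])[nH:8]ccc1>>CC1(Oc2cc(c([C@@H]([N:10](C/C=C/c3ccccc3)[C@@:6](OC(C)(C)C)(Oc3ccccc3)[OH:7])C)cc2C=C1)OC)C.c1ccc[c:5]([n:8]1)[OH:2]`. In kind, the step is a proton relay via 2-pyridone that turns a zwitterionic tetrahedral adduct into the neutral form. In the substrate N10 is positively charged and bears H10, and the neighbouring C6 carries the negatively charged O7 together with a phenoxy and a tert-butoxy group. In the pyridone N8 bears H8, and C5 carries O2 as a carbonyl oxygen. In the products N10 is neutral and bears no hydrogen, O7 carries the former H8, N8 bears no hydrogen, and O2 carries the former H10 as a hydroxyl group on the ring. Two bonds form, O7-H8 and H10-O2, and two break, N10-H10 and N8-H8. O2-C5 becomes a single bond.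

The forecaster pictured the pyridone as a bifunctional shuttle. The forecaster reasoned that the charge-separated substrate would be poorly stabilised. The forecaster judged the alkoxide oxygen to be very basic and the ammonium proton to be strongly acidic. Both proton movements should collapse the charge separation. The forecaster judged the main cost to be reorganisation of the bridge and the tautomeric penalty of the pyridone. The barrier should therefore reflect little beyond that cost. The forecaster reasoned that the alkoxide was the stronger driving force. H8 should therefore be largely transferred to O7 at the saddle point, which would leave a negative bridge. That bridge would then pull H10 from the ammonium. O7-H8 should be only slightly stretched beyond a normal hydroxyl bond. The forecaster expected a moderate stretch of N10-H10 and H10 moving toward O2.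

Behind both energies and geometries stands the neural network potential OrbMol v2. Barriers start from the reactant-side minimum, as gas-phase electronic energy; at the reactant end the molecules lie together as a single complex. The height of the step comes first: the computation gives a barrier of 8.5 kcal/mol. The blind guess of 3.0 kcal/mol for the barrier came out 5.5 kcal/mol too low. Only one starting arrangement and conformer of the partners was followed.

Next come the geometries. On the pyridone side the reactants have an N8-H8 length of 1.05 Å at the path's reactant end, and the saddle point has an N8-H8 length of 1.57 Å at the saddle. At O2 the saddle point shows H10-O2 at 1.28 Å at the transition state, and the products show H10-O2 at 0.99 Å in the path's last minimum. The Wiberg bond orders come from GFN2-xTB. The pyridone's two hydrogen contacts at the saddle point carry an N8-H8 bond order of 0.16 in the transition structure and an H10-O2 bond order of 0.39. For C6-O7 and O2-C5 the saddle point has a C6-O7 bond order of 1.06 and an O2-C5 bond order of 1.28.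

At O7 the saddle point has an O7-H8 bond order of 0.69. The products have O7-H8 at 0.99 Å at the path's product end, and the saddle point has an O7-H8 length of 1.04 Å in the transition structure. The guess of 1.10 Å for O7-H8 turned out 0.06 Å too long.

At N10 the saddle point has an N10-H10 bond order of 0.49. The reactants have N10-H10 of length 1.04 Å at the path's start, and the saddle point has N10-H10 of length 1.24 Å at the transition state. The guess of 1.20 Å for N10-H10 proved 0.04 Å too short. The potential approximates ωB97M-V/def2-TZVPD. To match DFT on like steps, the energy of the saddle point was lowered by three tenths of a kcal/mol. Electronic energies hold no zero-point energy, and a hydrogen moves in this step.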